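Start with what the drawing puts on the reacting atoms: `C/[N+:5]([CH2-:6])=[CH:3]/C#N.FC(F)(F)[C:1]#[CH:9]>>C[N:5]1[CH2:6][CH:9]=[C:1](C(F)(F)F)[C@@H:3]1C#N`. The step drawn here, read from left to right, is a 1,3-dipolar cycloaddition of an azomethine ylide to an alkyne.

The ylide is a chain of three atoms: C6, N5 and C3. N5 stands in the middle, carries the positive formal charge and bears a methyl group. C6 is a plain methylene end, with the negative formal charge and two hydrogens. C3 is joined to N5 by a double bond as drawn, and it bears one hydrogen and a cyano group. So the ylide has one end with a substituent and one end without.

The alkyne is built the same way. C1 bears a trifluoromethyl group, and C9 is the terminal carbon with one hydrogen. Neither the cyano group nor the trifluoromethyl group takes part in the bond changes: each stays on its carbon from left to right, and so does the methyl group on N5.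

Now the bonds. Two bonds form. C3-C1 is a new bond that joins the carbon with the cyano group to the carbon with the trifluoromethyl group. C6-C9 is a new bond that joins the methylene end to the terminal alkyne carbon. C1-C9 drops from the triple bond of the alkyne to a double bond, and C3-N5 drops from a double bond to a single bond. Nothing breaks in the drawing.

The product is a neutral five-membered ring with one nitrogen in it and one carbon-carbon double bond. Walking round it, one goes from N5 to C6, on to C9, across the double bond to C1, then to C3 and back to N5. The two substituted carbons now stand side by side in the ring, so the trifluoromethyl group and the cyano group sit on neighbouring ring atoms. C1 bears its group on the double bond. C3 is now a ring carbon with four different neighbours: N5, C1, the cyano group and its hydrogen. The product is drawn with this centre as one defined configuration. C6 keeps its two hydrogens and sits between N5 and C9, and C9 keeps its one hydrogen.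

How far a bond has come means the share that it has made of its change in Wiberg bond order between the path's two ends; energies are electronic, at B3LYP-D3(BJ)/def2-SVP, in the gas phase, counted from the complex of the two partners. 3.2 kcal/mol is the barrier, -71.5 kcal/mol the reaction energy. At the saddle point C3-C1 measures 2.51 Å (bond order 0.17) and C6-C9 measures 2.46 Å (bond order 0.22). There the two forming bonds have come 18% of their way on the mean; in its class, 123 steps computed alike, the median is 21% and eight of ten lie between 15% and 23%: this step lies inside that span. Of these steps the half with a reaction energy of -67.2 kcal/mol or under has its saddle points at a median of 19%, the other half at 22%: in this class the bonds have come less far at the saddle points of the more downhill steps; this step is of the more downhill half. Taken class by class, 87 classes computed alike: the classes' saddle points lie at a median of 27% in the third with the most downhill median reaction energies (-107.9 kcal/mol to -31.5 kcal/mol), 39% in the middle third, 51% in the third at the uphill end (-9.5 kcal/mol to +39.7 kcal/mol); this step's class, at -67.2 kcal/mol, belongs to the first third; for related steps textbooks know this direction, the more downhill the earlier the saddle point, as the Hammond postulate.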